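The question is what changes in the step `Oc1c([C@H](CC(C)C)[C@@H]2[CH2:1][C@H:2]([O:7][C:6](=[O:5])C)[C@]3([C@]2(CCC(=C3)C(C)C)C)C(C)=O)c(O)c(C=O)c(c1C=O)O>>[OH:5][C:6](C)=[O:7].CC(C)C[C@@H](c1c(c(C=O)c(c(c1O)C=O)O)O)[C@H]1[C@]2([C@](C(C)=O)([CH:2]=[CH:1]1)C=C(CC2)C(C)C)C`, what the transition state looks like and how high the barrier is.

O5-H1 forms, while O7-C2 and C1-H1 break. H1 is bonded to C1 in the reactant and to O5 in the product; O7 is bonded to C2 in the reactant and to C6 alone in the product. In the acetate, C6-O5 becomes a single bond and C6-O7 turns into a double bond; in the ring, C2-C1 becomes double. This is a loss of acetic acid from an acetate.

The reacting carbons C1 and C2 are adjacent ring atoms. C2 is also joined to a ring-fusion carbon that bears an acetyl group, and C1 is joined to a ring carbon that bears the side chain with the hydroxy- and formyl-substituted benzene ring.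

What do the three bonds look like at the transition state? Is H1 bonded more closely to C1 or to O5, and how long has O7-C2 become? The computation gives O7-C2 at 1.46 Å at the reactant end of the path and C1-H1 at 1.08 Å in the path's first minimum. For the new bond, the product acid has O5-H1 of length 0.98 Å at the path's end. And the saddle point itself? The optimised structure shows lengths of 1.43 Å for O5-H1 and 2.20 Å for O7-C2 and 1.25 Å for C1-H1 in the transition state.

GFN2-xTB gave the Wiberg bond orders. The three drawn bonds carry an O5-H1 bond order of 0.27 at the saddle point, an O7-C2 bond order of 0.18 and a C1-H1 bond order of 0.51. Around C6 the structure has a C6-O5 bond order of 1.35 and a C6-O7 bond order of 1.55, and the ring bond has a C2-C1 bond order of 1.37.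

How high does the saddle point stand? Energies and structures come from a neural network potential, OrbMol v2. The potential was built to copy ωB97M-V/def2-TZVPD. The electronic energies were corrected by a small network taught on similar steps at the potential's target DFT level. Gas-phase electronic energy is meant, measured from the reactant-side minimum. The computation gives a barrier of 40.2 kcal/mol. The barrier is that of one starting conformer.

Where does the step end? The two products stand with a reaction energy that comes to 6.3 kcal/mol from the first minimum to the last, where the products stay together as one complex. Zero-point energy is missing from the electronic energies, while a hydrogen moves in this step. A hydrogen bond that is not drawn joins a hydroxyl hydrogen to O5 at all three points.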